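Notes to self, one step to keep straight: `C/[N:5]=[C:7](\C)[O:1][c:2]1ccc(C(F)F)cc1>>C[N:5]([C:7](C)=[O:1])[c:2]1ccc(C(F)F)cc1`.

The forecaster thought first of the aryl group, which would stay attached to the molecule the whole way and pass from O1 to N5. Now the drawing itself. On the left, O1 stands between C7 and the ring carbon C2, while C7 carries a methyl group and is double-bonded to N5, and N5 carries the other methyl group. On the right, N5 holds C2, C7 and its methyl group, and C7 is a carbonyl carbon with O1 as its oxygen. The difluoromethyl group stands para to C2 on both sides. So C2-N5 forms and C2-O1 breaks, O1-C7 rises to a double bond and C7-N5 drops to a single bond. As drawn, from left to right, this step is a Chapman rearrangement.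

The forecaster reasoned that the aryl transfer had to pass through one tight cycle of C2, O1, C7 and N5. The forecaster pictured C2 bridged by O1 and N5 in that cycle. C2 should then take on a tetrahedral, addition-complex character, with negative charge spread into the ring. The forecaster argued that the para difluoromethyl group should stabilise that charge to a moderate degree. A cycle this tight should be costly, and the attack of N5 on a weakly activated ring carbon should be costly too. The forecaster concluded that the barrier should stand well above those of ordinary polar rearrangements, and that the acceptor group would lower it a little. The forecaster assumed that the two partial bonds to C2 would be of comparable length in so tight a cycle, with C2-N5 slightly the longer. The forecaster concluded that the transition state would be central.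

How high is the climb, and what do the bonds at C2 look like at the top? Now the calculation. What follows is electronic energy at PBE0-D3(BJ)/def2-TZVP on geometries from B3LYP-D3(BJ)/def2-SVP in the gas phase wherever nothing else is named, with each barrier counted from the reactant at its lowest located minimum.

For this step the calculation gives a barrier in electronic energy above the reactant at its lowest located minimum at PBE0-D3(BJ)/def2-TZVP//B3LYP-D3(BJ)/def2-SVP in the gas phase that comes to 36.3 kcal/mol. The blind forecast of 38.0 kcal/mol for the barrier in electronic energy above the reactant at its lowest located minimum at PBE0-D3(BJ)/def2-TZVP//B3LYP-D3(BJ)/def2-SVP in the gas phase was 1.7 kcal/mol too high, which counts as a hit.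

The energy of the step as a whole enters as a reaction energy of -19.8 kcal/mol in electronic energy between the separate, relaxed molecules of the two sides at PBE0-D3(BJ)/def2-TZVP//B3LYP-D3(BJ)/def2-SVP in the gas phase. Next, the shape of the route between the two ends. The path has a single stage.

Geometry next, one bond at a time, starting with the bond that breaks. The imidate carries a C2-O1 distance of 1.38 Å at the reactant end of the path, and the optimised structure then shows a C2-O1 distance of 1.67 Å at the transition state. The forecast of 1.93 Å for C2-O1 was 0.26 Å too long.

Now the new bond from the ring carbon to nitrogen. The optimised structure has a C2-N5 distance of 1.80 Å. The forecast of 2.02 Å for C2-N5 was 0.22 Å too long. The amide carries a C2-N5 distance of 1.42 Å at the product end of the path.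

One convention for what comes next: by bond order is meant the Wiberg bond order in the IAO basis, by charge the IAO charge, at B3LYP-D3(BJ)/def2-SVP. The two bonds to the ring carbon show a C2-N5 bond order of 0.53 at the transition state and a C2-O1 bond order of 0.60. Around the central carbon of the imidate unit, the calculation has an O1-C7 bond order of 1.26 and a C7-N5 bond order of 1.56.

Charges go down in pairs, each atom beside its own starting value. On the oxygen, the pair is O1 with a charge of -0.32 e at the reactant end of the path and O1 with a charge of -0.38 e at the transition state. On the nitrogen, the pair is N5 with a charge of -0.33 e at the reactant end of the path and N5 with a charge of -0.21 e at the transition state.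

How far have the two drawn bonds come at the top of the climb? C2-N5 has made 51% of its change in bond order, and C2-O1 has made 39% of its change in bond order. On average the two forming and breaking bonds stand at 45% of their change in bond order. The blind forecast that the transition state would be central holds: this is a central transition state.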